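How does the silyl group in this molecule get from one end of the allyl chain to the other, and what does that cost?

Let us start with the drawing: `N#Cc1cccc(/[CH:7]=[CH:3]\[CH2:9][SiH3:2])c1>>N#Cc1cccc([C@H:7]([CH:3]=[CH2:9])[SiH3:2])c1`. On the left, Si2 carries three hydrogens and is bonded to the methylene carbon C9. C9 is bonded to C3, and C3 is double-bonded to C7. C7 carries a benzene ring, and that ring has a cyano group meta to the chain. On the right, Si2 is bonded to C7, which also holds the ring, a hydrogen and a vinyl group made of C3 and C9.

The step drawn here, read from left to right, is a 1,3-silyl shift of an allylsilane.

Two bonds to silicon are involved: Si2-C7 forms and Si2-C9 breaks. The drawing also moves the double bond: C3-C7 drops to a single bond and C9-C3 rises to a double bond. That leaves open questions. Does silicon let go of C9 before it takes hold of C7? Where between the two ends does the saddle point lie? How high is it?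

Begin with the distances. The silicon starts out with Si2-C9 at 1.91 Å at the reactant end of the path. The optimised structure of the saddle point has Si2-C7 at 2.40 Å and Si2-C9 at 2.42 Å at the transition state. The journey ends with Si2-C7 at 1.91 Å at the product end of the path.

How far has each bond come? The charges are IAO charges and the bond orders are of Wiberg's kind, in the IAO basis, at B3LYP-D3(BJ)/def2-SVP. The saddle point has a bond order of 0.21 for Si2-C7 at the transition state and a bond order of 0.21 for Si2-C9. In terms of progress, Si2-C9 has covered 77% of the way to its product bond order, and Si2-C7 has covered 22% of the way to its product bond order.

And the sequence? Along the path Si2-C7 lags behind Si2-C9, with a synchronicity of 0.44 at the transition state. Along the path the bonds change in one stage.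

Where does that place the saddle point? The two forming and breaking bonds have made 49% of their change in bond order on average at the transition state, and this is a central transition state.

Does the silicon carry more charge on its way across? The calculation has Si2 with a charge of 0.64 e at the reactant end of the path and Si2 with a charge of 0.74 e at the transition state.

Now the cost. Barriers are counted from the minimum at the reactant end of the path; unless something else is named they are given in electronic energy, in the gas phase, at ωB97M-V/def2-TZVP//B3LYP-D3(BJ)/def2-SVP. The step faces a barrier in electronic energy above the minimum at the reactant end of the path at ωB97M-V/def2-TZVP//B3LYP-D3(BJ)/def2-SVP in the gas phase that comes to 47.3 kcal/mol.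

Where does the step end? The path closes with a reaction energy in electronic energy between the minima at the two ends of the path at ωB97M-V/def2-TZVP//B3LYP-D3(BJ)/def2-SVP in the gas phase that comes to 3.0 kcal/mol.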